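`c1ccc([C:8](=[CH:2]/[CH:4]=[CH2:6])/[CH:5]=[CH:7]\[CH3:1])cc1`

The H1-C1 bond has to break and the H1-C6 bond has to form, so H1 passes from the methyl carbon C1 to the methylene end C6. The carbon skeleton keeps its connections, with the phenyl group on C8, and the chain C1, C7, C5, C8, C2, C4, C6 changes its pattern of double bonds. C1-C7, C5-C8 and C2-C4 rise to a double bond; C7-C5, C8-C2 and C4-C6 drop to a single bond. As drawn, the product `C=C/C=C(\C=C/C)c1ccccc1` is the same compound as the reactant `C=C/C=C(\C=C/C)c1ccccc1`. How high is the saddle point of this hydrogen transfer? What becomes of that height when zero-point energy, enthalpy and free energy are quoted in turn, and what do the treatment of low modes and the standard state do to it?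

What follows is electronic energy at ωB97M-V/def2-TZVP on geometries from B3LYP-D3(BJ)/def2-SVP in the gas phase wherever nothing else is named, with each barrier counted from the reactant at its lowest located minimum. For the transfer of H1, the calculation finds a barrier of 27.2 kcal/mol in electronic energy above the reactant at its lowest located minimum at ωB97M-V/def2-TZVP//B3LYP-D3(BJ)/def2-SVP in the gas phase. Zero-point energy comes next, and the step then has a barrier of 25.0 kcal/mol in electronic energy with zero-point energy above the reactant at its lowest located minimum at ωB97M-V/def2-TZVP//B3LYP-D3(BJ)/def2-SVP in the gas phase. Going from electronic energy to electronic energy with zero-point energy at B3LYP-D3(BJ)/def2-SVP in the gas phase lowers the barrier, counted from the reactant at its lowest located minimum, by 2.2 kcal/mol. The enthalpy of activation is the difference in enthalpy between the transition state and the reactant, the heat taken up at constant pressure on reaching the saddle point. For this step the enthalpy climb comes out as a barrier of 24.0 kcal/mol in enthalpy above the reactant at its lowest located minimum at ωB97M-V/def2-TZVP//B3LYP-D3(BJ)/def2-SVP in the gas phase. Going from electronic energy to enthalpy at B3LYP-D3(BJ)/def2-SVP in the gas phase lowers the barrier, counted from the reactant at its lowest located minimum, by 3.2 kcal/mol. The harmonic free energy gives a barrier of 27.0 kcal/mol in free energy (harmonic, 1 atm) above the reactant at its lowest located minimum at ωB97M-V/def2-TZVP//B3LYP-D3(BJ)/def2-SVP in the gas phase. Going from electronic energy to free energy (harmonic, 1 atm) at B3LYP-D3(BJ)/def2-SVP in the gas phase moves the barrier, counted from the reactant at its lowest located minimum, by 0.2 kcal/mol, which counts as about the same. With the low modes treated after Grimme, the climb comes out as a barrier of 26.7 kcal/mol in free energy (low modes after Grimme, 1 atm) above the reactant at its lowest located minimum at ωB97M-V/def2-TZVP//B3LYP-D3(BJ)/def2-SVP in the gas phase. Going from electronic energy to free energy (low modes after Grimme, 1 atm) at B3LYP-D3(BJ)/def2-SVP in the gas phase moves the barrier, counted from the reactant at its lowest located minimum, by 0.5 kcal/mol, which counts as about the same. The standard state is the remaining choice, and on the molar scale the harmonic treatment yields a barrier of 27.0 kcal/mol in free energy (harmonic, 1 M) above the reactant at its lowest located minimum at ωB97M-V/def2-TZVP//B3LYP-D3(BJ)/def2-SVP in the gas phase. The low modes after Grimme yield a barrier of 26.7 kcal/mol in free energy (low modes after Grimme, 1 M) above the reactant at its lowest located minimum at ωB97M-V/def2-TZVP//B3LYP-D3(BJ)/def2-SVP in the gas phase.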